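`[Au+:3]<-1(<-[C:4](c2c([NH2:1])c(ccc2[C@H]2C[C@H]2c2cc(OC)c([O:2]C)c(c2)OC)OC)#[C:7]1C)<-[P:6](c1ccccc1-c1ccccc1)(C(C)(C)C)C(C)(C)C`

Au3 carries a phosphine through P6 and an alkyne through C4 and C7. The gold alkyne complex goes to a cyclised vinyl gold ammonium ion: `[Au+:3]<-1(<-[C:4](c2c([NH2:1])c(ccc2[C@H]2C[C@H]2c2cc(OC)c([O:2]C)c(c2)OC)OC)#[C:7]1C)<-[P:6](c1ccccc1-c1ccccc1)(C(C)(C)C)C(C)(C)C>>[Au:3](<-[P:6](c1c(-c2ccccc2)cccc1)(C(C)(C)C)C(C)(C)C)[C:4]1c2c(c(OC)ccc2[C@@H]2[C@@H](C2)c2cc(OC)c([O:2]C)c(c2)OC)[NH2+:1][C:7]=1C`

The step is the attack of an ortho heteroatom on an aryl alkyne bound to gold. In the starting complex Au3 holds a biphenylyl di-tert-butylphosphine. The neural network potential OrbMol v2 yielded both geometries and energies. In the drawing C7-N1 forms, and Au3-C7 breaks. N1 is an amine nitrogen on the arene, ortho to the alkyne, and H1 is one of its hydrogens. O2 is the oxygen of the central methoxy group on the trimethoxyphenyl ring, which hangs from the cyclopropane on that arene. The whole carries a single positive charge, and the counterion was left out.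

The forecaster had the structures, the type of step, the method and a remark on the start, but no number. The forecaster took the phosphine for a strong donor that held the gold as a linear cation, shielded it, dulled the bound alkyne a little and pushed the gold towards C4, the carbon that stays bound. It pictured N1 attacking C7, where the methyl group stabilised the charge at the cost of slight hindrance. The neighbouring methoxy group, it reasoned, made N1 a little more nucleophilic, but the nitrogen's lone pair had to twist out of conjugation with the arene to reach C7. The forecaster judged that closing the ring across a linear alkyne demanded a sharp bend, and it expected a moderate barrier rather than a nearly free closure. The product gained a strong gold-carbon sigma bond, but its tetrahedral ammonium nitrogen still held its proton and the ring had no pyrrole-type aromaticity, and localising the charge there in the gas phase was costly, so the forecaster allowed only modest exothermicity. It placed the saddle point roughly central to slightly early, with the gold slipping onto C4.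

The calculation follows. OrbMol v2 approximates ωB97M-V/def2-TZVPD; a small network trained at this level on like steps corrected its electronic energies. The electronic energies hold no zero-point energy. The measure is gas-phase electronic energy, from the starting form. The step takes a climb of 13.3 kcal/mol to the saddle point. The barrier comes from a single initial conformer. For the barrier the guess stood at 14.0 kcal/mol, 0.7 kcal/mol too high. Counted from the start, the final form is 10.7 kcal/mol lower. The forecast of -6.0 kcal/mol for the end minus the start was 4.7 kcal/mol too high. The final form then faces an activation barrier of 24.0 kcal/mol for the way back.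

C7-N1 is 2.26 Å in the transition state and 1.51 Å at the end. The forecast of 2.05 Å for C7-N1 at the transition state lay 0.21 Å too short. Au3-C7 goes from 2.27 Å through 2.68 Å at the saddle point to 3.03 Å. The guess for Au3-C7 in the transition state, 2.70 Å, came out 0.02 Å too long. Au3-C4 is 2.30 Å at the start, 2.12 Å at the saddle and 2.07 Å at the end. C4-C7 is 1.23 Å at the start, 1.26 Å at the transition state and 1.34 Å at the end. The angle Au3-C4-C7 moves from 73° at the start to 102° at the transition state and to 124° at the end. Round the metal, Au3-P6 is 2.34 Å at the start, 2.33 Å in the transition state and 2.34 Å at the end, and the angle P6-Au3-C4 is 178° in the transition structure and 177° at the end. For the trimethoxyphenyl end of the molecule, H1···O2 goes from 5.0 Å at the start to 2.5 Å at the saddle point and to 2.0 Å at the end.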